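The ring of atoms in which the bonds change lies inside this reaction: `CS[C:2](=[S:5])[O:1][CH2:8][CH2:3]c1ccncc1>>CS[C:2]([SH:5])=[O:1].c1cc([CH:3]=[CH2:8])ccn1`.

The step drawn here, read from left to right, is a Chugaev elimination.

Which atoms make up that ring? At the transition state the reacting atoms form a ring of six: H3, S5, C2, O1, C8 and C3.

What stands on the left? A single molecule. C2 is a thiocarbonyl carbon, double-bonded to S5 and single-bonded to O1. O1 carries C8, a methylene carbon, and C8 is joined to C3. H3 is one of the two hydrogens on C3.

What else sits at the reacting atoms? C2 bears a methylsulfanyl group. C3 bears a pyridine ring, attached through the ring carbon opposite the ring nitrogen.

What stands on the right? Two molecules. One is the pyridine with a vinyl group on it, whose two carbons are C3 and C8. The other is a carbonyl compound built on C2, with O1 as its oxygen and S5 as a thiol sulfur.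

Which bonds are new and which are gone? H3-S5 forms. H3-C3 breaks, and C8-O1 breaks. C3-C8 rises to a double bond, O1-C2 rises to a double bond, and C2-S5 drops to a single bond.

Both reaction energies are taken between the separate, relaxed molecules of the two sides, the reactant side's energy being taken off the product side's; in this class one molecule becomes two; everything here is at B3LYP-D3(BJ)/def2-SVP in the gas phase, the geometries and harmonic frequencies too. In electronic energy the reaction energy is 12.2 kcal/mol, with zero-point energy 7.2 kcal/mol: this step's correction comes to -5.0 kcal/mol. Every vibration keeps some energy even at absolute zero, its zero-point energy; where one molecule splits, some of its vibrations turn into translation and rotation of the two parts, which takes from the product side's zero-point energy.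

Taking every class together, over 8,144 computed steps in which one molecule becomes two, none larger than 24 non-hydrogen atoms, the median of the corrections is -3.8 kcal/mol and four in five fall between -5.0 kcal/mol and -2.4 kcal/mol; for a step whose class is not counted, that gives: electronic reaction energy less 3.8 kcal/mol, margin 1.4 kcal/mol.

Within the class, over 152 counted steps, the correction has its median at -5.0 kcal/mol; -5.5 kcal/mol to -4.5 kcal/mol holds four of five; the step told here stands inside that range. The reaction energy with zero-point energy of a further step of this class is estimated by its electronic reaction energy less 5.0 kcal/mol, the margin being 0.5 kcal/mol, that range's farthest reach from its median; both margins are on the correction between the two kinds of energy, neither on the level's own error.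

This step by the coarser rule: 8.4 kcal/mol, against 7.2 kcal/mol from the calculation, a gap of 1.2 kcal/mol, inside that rule's margin of 1.4 kcal/mol. The class's rule on this step: 12.2 kcal/mol less 5.0 kcal/mol gives 7.2 kcal/mol, which is the computed value to the tenth; here the class's rule comes nearer.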